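`C1C[N+:2]([O-:8])=[CH:9]C1.CS(=O)(=O)[C:7]#[N:1]`

Note to self: read the drawing through before touching any energy.

The left-hand partner is a five-membered ring. N2 carries O8 and is double-bonded to C9, with the formal plus charge on N2 and the formal minus charge on O8. C9 bears one hydrogen. Three methylene groups complete the ring, running from C9 back round to N2. The other partner is small: C7 is bonded to the methylsulfonyl group on one side and to N1 on the other, through the triple bond N1-C7. C7 bears no hydrogen, and N1 is terminal, with nothing on it but that triple bond. The sulfur of the group carries two oxygens and a methyl group.

The step as drawn: `C1C[N+:2]([O-:8])=[CH:9]C1.CS(=O)(=O)[C:7]#[N:1]>>CS(=O)(=O)[C:7]1=[N:1][C@@H:9]2CCC[N:2]2[O:8]1`.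

As drawn, from left to right, this step is a 1,3-dipolar cycloaddition of a nitrone to a nitrile.

Now compare the two sides atom by atom. C9-N1 forms and O8-C7 forms, which makes two new bonds. C9-N2 drops to a single bond. N1-C7 is triple on the left and double on the right. The product has two five-membered rings sharing one bond. The new ring runs through O8, C7, N1, C9 and N2. O8 now bridges N2 and C7, and the methylsulfonyl group stays on C7. N2 is neutral on the right, bonded to O8, C9 and a ring methylene, and the formal charges are gone. C9 is a drawn stereocentre in the product and still bears its hydrogen.

The path runs in one stage.

Conventions for these notes: the level is B3LYP-D3(BJ)/def2-SVP in the gas phase and the energies are given in electronic energy, unless something else is named; a barrier is counted from the complex of the two partners. The bond orders are of Wiberg's kind, in the IAO basis and the charges are IAO charges.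

The atom pairs to watch are C9 with N1 and O8 with C7. 2% into the stretch of the path in which the bonds change, the electronic energy at B3LYP-D3(BJ)/def2-SVP in the gas phase stands at 3.3 kcal/mol above the complex of the two partners; C9-N1 is 2.61 Å long (bond order 0.05), O8-C7 is 2.38 Å long (0.10).

Where does the transition state lie? The transition state lies at 53% of the stretch of the path in which the bonds change.

How far have the bond changes come there? Judged by how far the bond changes have come at the transition state, 40% on average (under 40% early, over 60% late), the transition state is central; the per cent of the stretch says where it lies on the way, which is another measure.

Back to C9-N1 and O8-C7 at the saddle point: 53% into the stretch of the path in which the bonds change, the electronic energy at B3LYP-D3(BJ)/def2-SVP in the gas phase stands at 13.0 kcal/mol above the complex of the two partners; C9-N1 is 2.14 Å long (bond order 0.34), O8-C7 is 1.76 Å long (0.51).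

The point at 53% of that stretch is not the path's end: its energy stands 29.7 kcal/mol above the minimum at the product end of the path. The whole step comes with a -16.7 kcal/mol reaction energy in electronic energy between the minima at the two ends of the path at B3LYP-D3(BJ)/def2-SVP in the gas phase.

How high is the barrier? The calculation puts it at a 13.0 kcal/mol barrier in electronic energy above the complex of the two partners at B3LYP-D3(BJ)/def2-SVP in the gas phase. Next to it stands a 13.1 kcal/mol barrier in electronic energy above the complex of the two partners at ωB97M-V/def2-TZVP//B3LYP-D3(BJ)/def2-SVP in the gas phase.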